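Faced with `C(/[CH:7]=[CH:4]/C=C/CCCCC#CC#CC)(NCC(C)C)=O.[cH:1]1o[cH:9][cH:2][cH:3]1>>C(CC#CC#CC)CC/C=C/[C@H:4]1[C@@H:9]2[CH:2]=[CH:3][C@H:1]([C@@H:7]1C(NCC(C)C)=O)O2`, the forecaster thought of the furan as a poor partner, since it would have to give up its aromatic stabilisation. This is a Diels-Alder reaction. In the product C4 is bonded to C9 and C7 to C1, the oxygen bridges C1 and C9, the C4-C7 double bond has become single, and C2 and C3 are joined by a double bond.

The forecaster reasoned that the amide would be only a modest acceptor because its nitrogen would donate into the carbonyl. It reasoned that the alkene would lose its conjugation with the neighbouring vinyl unit. Substituents on both reacting carbons were thought to add a further cost. The forecaster concluded that all of this would push the barrier up.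

Turning to the transition state, the forecaster reasoned that polarisation by the amide would make C4 the electrophilic site. It expected furan carbon C9 to bond there first, so C4-C9 should be the shorter new bond. The forecaster argued that the alkenyl group on C4 would hinder bonding there and favour early bonding at C7. The weak acceptor should also give little polar drive. The forecaster therefore expected a modest gap between the two new bonds, with C7-C1 the longer.

Behind energies and geometries stands OrbMol v2 (a neural network potential). The potential was trained to match ωB97M-V/def2-TZVPD. A small network trained on like steps at the potential's target DFT level corrected geometries and energies alike. Throughout, counting starts at the partners' complex, with gas-phase electronic energy.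

How high is the step? The computation finds a 28.4 kcal/mol barrier. The blind forecast of 23.0 kcal/mol for the barrier proved 5.4 kcal/mol too low. For the step as a whole it gives a -5.5 kcal/mol reaction energy from one end of the path to the other. The barrier is counted from a single conformer and arrangement of the partners, and a lower one is not ruled out.

Next comes the saddle point itself, beginning with the bonds of the reacting carbons. Here GFN2-xTB supplied the Wiberg bond orders and the charges. The two new bonds show a bond order of 0.36 for C4-C9 at the transition state and a bond order of 0.39 for C7-C1. The alkene of the substrate has a bond order of 1.39 for C4-C7. Around the furan ring, the optimised structure shows a bond order of 1.31 for C9-C2, a bond order of 1.56 for C2-C3 and a bond order of 1.28 for C3-C1.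

Last come the distances. In the product the new bonds stand at a C4-C9 distance of 1.56 Å at the end of the path and a C7-C1 distance of 1.55 Å at the path's product end. The saddle point has a C4-C9 length of 2.13 Å. The guess of 2.15 Å for C4-C9 proved 0.02 Å too long. Setting the two new bonds side by side, C7-C1 in the transition structure, 2.06 Å, is shorter than C4-C9, 2.13 Å. The guess that C4-C9 would be the shorter new bond did not hold. The blind forecast of 2.32 Å for C7-C1 in the transition structure turned out 0.26 Å too long. The carbonyl group on the alkene lies under the diene (endo), and the other approach is not told here.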